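Two drawings open this case: `C/[CH:5]=[CH:11]/[C:6](N)=[CH2:8].[H][H]>>C[CH2:5]/[CH:11]=[C:6](/N)[CH3:8]`, the first reaction, and `C/[N:7]=[CH:13]\N.[H]/N=[CH:2]\[O:3]N>>[H]/N=[CH:2]\[N:7](C)[CH:13](N)[O:3]N`, the second reaction. Each is read here from its structures outward, and the calculation enters once the changes in the bonds have been named.

The first reaction starts from the diene `C/[CH:5]=[CH:11]/[C:6](N)=[CH2:8]` and the hydrogen molecule `[H][H]`. Four carbons of the diene carry its double bonds: C5 is double-bonded to C11, C6 is double-bonded to C8, and a single bond joins C11 to C6. The substituents sit at different points along those four carbons. C5 bears a methyl group, C6 bears an amino group, and C8 is a methylene end. In the hydrogen molecule, a single bond joins Ha to Hb. The amino nitrogen carries no label in the drawing, and none of its bonds appears among those that change.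

Each hydrogen atom goes to an outer carbon of the four: Ha to C5 and Hb to C8. C5-Ha forms and C8-Hb forms, and Ha-Hb breaks in the same step. Among the carbons the double bonds shift: C5-C11 drops to a single bond, C8-C6 drops to a single bond, and C6-C11 rises to a double bond. No carbon-carbon bond is lost. At the transition state the reacting atoms C5, C11, C6, C8, Hb and Ha form a ring of six atoms.

The product is `C[CH2:5]/[CH:11]=[C:6](/N)[CH3:8]`. C8 has become a methyl group, and C5 has become a methylene carbon joined to the old methyl group, which gives an ethyl group on C11. The product's one double bond joins C11 to C6, and C6 bears the amino group and the new methyl group.

Each barrier is counted from the separated molecules; all stand at ωB97M-V/def2-TZVP on geometries from B3LYP-D3(BJ)/def2-SVP in the gas phase. A frequency calculation at B3LYP-D3(BJ)/def2-SVP gives the zero-point and thermal terms; the temperature is 298.15 K. The barrier of the first reaction, kind by kind, in kcal/mol: 34.5 (electronic energy), 37.7 (with zero-point energy), 35.6 (enthalpy), 45.0 (free energy, harmonic, 1 atm), 43.1 (free energy, low modes after Grimme, 1 M).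

The second reaction starts from `C/[N:7]=[CH:13]\N` and `[H]/N=[CH:2]\[O:3]N`. The structure named here first has a double bond between N7 and C13, with a methyl group on N7 and an amino group on C13. The structure named second has a double bond from C2 to an unlabelled nitrogen that carries one hydrogen atom. C2 is also joined to O3, and O3 bears an amino group.

Here the changes run between heavy atoms. N7-C2 forms and C13-O3 forms, and C2-O3 breaks in the same step. C13-N7 drops to a single bond. Read along the drawing, C2 moves from O3 to N7, and O3 moves from C2 to C13. At the transition state the reacting atoms N7, C13, O3 and C2 form a ring of four atoms.

The product is `[H]/N=[CH:2]\[N:7](C)[CH:13](N)[O:3]N`. N7 now carries three groups: the methyl group, C2 and C13. C13 bears its amino group, its hydrogen atom, N7 and O3. O3 keeps its own amino group, and the double bond from C2 to the unlabelled nitrogen stands on both sides of the drawing.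

The second reaction's barrier in kcal/mol: electronic energy 39.5; with zero-point energy 40.4; enthalpy 39.7; free energy (harmonic, 1 atm) 52.8; free energy (low modes after Grimme, 1 M) 51.3.

From 1 atm to 1 M both free-energy barriers fall by 1.9 kcal/mol at 298.15 K (RT ln 24.46): in each reaction two molecules become one saddle point. Apart from the standard state, the last step moves the first reaction's barrier by 0.0 and the second's by +0.4 kcal/mol: the low modes' treatment after Grimme.

The drawings of the two reactions share a count: in each, two bonds form and one breaks, and the product carries one double bond fewer than went in. Amino groups stand on both sides of both drawings. Beyond that the two part ways in several respects. The first reaction's new bonds join carbon to hydrogen, and its broken bond joins hydrogen to hydrogen. The second reaction's new bonds join nitrogen to carbon and carbon to oxygen, and its broken bond joins carbon to oxygen. Oxygen appears in the second reaction alone. The ring of reacting atoms has six members in the first reaction and four in the second. Placed side by side, one or more of the bonds that form or break in the first reaction end at a hydrogen atom, in the second reaction none does; both start from two molecules and end as one; the two are paired because their electronic barriers lie within 5.0 kcal/mol, their heavy atoms within three, they share no molecule and are not of one class. The second reaction's barrier is the higher in both: by 5.0 kcal/mol in electronic energy and by 8.2 kcal/mol in free energy (low modes after Grimme, 1 M), a gap wider by 3.2 kcal/mol. Step by step, the first reaction's barrier less the second's changes by +2.3 with zero-point energy, by -1.4 on the way to enthalpy, by -3.7 on the way to free energy and by -0.4 kcal/mol in the last step; a plus raises the first reaction's barrier against the second's. The largest of the four parts is that of the step to free energy; among pairs of this kind (a hydrogen at the changing bonds in one reaction alone; both from two molecules to one) chosen as this one is, computed alike, in which one step leads at all, it is that step in 42 of every 100; what the step to free energy gives, zero-point energy takes back in part. Going from enthalpy to free energy (harmonic, 1 atm) moves the second reaction's barrier by +13.1 and the first reaction's by +9.4 kcal/mol: the second reaction's step is the higher by 3.7 kcal/mol. The first reaction: translation +8.3, rotation +0.9, vibrations +0.2 kcal/mol: together the step of +9.4 kcal/mol from enthalpy to free energy (harmonic, 1 atm). The second reaction's step from enthalpy to free energy (harmonic, 1 atm), +13.1 kcal/mol, by its parts: +10.7 from translation, +5.7 from rotation, -3.3 kcal/mol from vibrations. From the motion of whole molecules (translation and rotation) come 7.2 kcal/mol between the two steps, and 3.5 kcal/mol of that is taken back by the vibrations; in 82 of 100 pairs of this kind in which this step leads the larger of the two differences comes from the motion of whole molecules. In this pair the two zero-point steps stand the other way round; in 67 of 100 pairs of this kind the zero-point step is the lower where a hydrogen is among the atoms whose bonds form or break; this share is counted over all pairs of the kind, and asks only which zero-point step is the lower.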